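`[CH:9]#[N+:8][CH2-:4].CC(C)(C)[C:2]#[CH:3]>>CC(C)(C)[C:2]1=[CH:3][CH:9]=[N:8][CH2:4]1`

`[CH:9]#[N+:8][CH2-:4].C[Si](C)(C)[C:2]#[CH:3]>>C[Si](C)(C)[C:2]1=[CH:3][CH:9]=[N:8][CH2:4]1`

As drawn, from left to right, either reaction is a 1,3-dipolar cycloaddition of a nitrile ylide to an alkyne.

The single change between the two structures is the group on C2: a tert-butyl group in the tert-butyl member, a trimethylsilyl group in the trimethylsilyl member. That group sits directly on an atom that gains a bond. The ylide is the same molecule in both: terminal carbon C9 is triple-bonded to N8, which carries the formal positive charge, and N8 is bonded to the methylene carbon C4, which carries the formal negative charge. The alkyne has C2 triple-bonded to C3, and C3 bears one hydrogen. Two bonds form, C9-C3 and C4-C2, and none breaks; C3-C2 drops to a double bond, and the carbon-nitrogen triple bond becomes a double bond. Each product is a five-membered ring with one nitrogen atom. In it, the varied group stays on C2, which is bonded to the ring methylene C4.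

The two barriers have the same kind of zero: the separated molecules; the geometries come from the gas phase for both media; electronic energy and the level B3LYP-D3(BJ)/def2-SVP apply to every barrier here; two barriers that lie 1.0 kcal/mol or less apart count as too close to call. In the gas phase the calculation gives 8.9 kcal/mol for the tert-butyl member and 4.3 kcal/mol for the trimethylsilyl member: the trimethylsilyl member has the lower barrier, by 4.6 kcal/mol. In a conductor-like polarizable continuum model of acetonitrile, the tert-butyl member has a barrier of 11.0 kcal/mol and the trimethylsilyl member one of 6.5 kcal/mol: the two lie 4.5 kcal/mol apart, and the trimethylsilyl member has the lower barrier. With the change of medium the tert-butyl member's barrier moves by +2.1 kcal/mol and the trimethylsilyl member's by +2.2 kcal/mol; the trimethylsilyl member's barrier less the tert-butyl member's makes a gap of -4.6 kcal/mol before the change and of -4.5 kcal/mol after, a move of 0.1 kcal/mol. Among 164 counted pairs that 191 reactions of the class form, 1.8 kcal/mol is the median size of a barrier's move and 0.5 kcal/mol that of a gap's; eight of ten gaps move by 0.9 kcal/mol or less; the order that is called in the gas phase, in 113 pairs, stands in the conductor-like model of acetonitrile in 104, is turned round in none and is too close to call in 9; the count takes in this pair too. Where a further pair of the class comes in, the gap in the gas phase stands for the gap in the conductor-like model of acetonitrile, give or take 0.9 kcal/mol in eight cases of ten; a barrier by itself moves by 1.8 kcal/mol in the median, at least twice as far as a gap (0.5 kcal/mol); these numbers are on the change of medium alone, not on how true the continuum model is. With 0.1 kcal/mol, the move of this pair's gap lies within the allowance of 0.9 kcal/mol; the pair's order holds: the trimethylsilyl member has the lower barrier in the gas phase and in the conductor-like model of acetonitrile.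

How often such an estimate holds was counted on some computed cases of the class; for further cases it may hold less often.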